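Which bonds change in the step `CO[B:3](OC)[C@H:1]1[CH:8]=[CH:4][C:2](C(F)F)=[CH:9]1>>CO[B:3](OC)[C@@H:8]1[CH:1]=[CH:9][C:2](C(F)F)=[CH:4]1`, and what barrier does the calculation give for it?

B3-C8 has to form and B3-C1 has to break. The step drawn here, read from left to right, is a [1,5]-sigmatropic shift of a boryl group around a cyclopentadiene ring. The two sides of this step are mirror images of one molecule, which a drawing without stereo marks does not show: the step is degenerate.

The reactant has a five-membered carbon ring whose atoms run C1, C8, C4, C2, C9 and back to C1. C1 is the one saturated ring carbon: it bears one hydrogen and the boron atom B3, and B3 also carries two methoxy groups. The ring's two double bonds lie between C8 and C4 and between C2 and C9. C2 bears the difluoromethyl group, while C8, C4 and C9 each bear one hydrogen. Across the step, C1-C9 rises to a double bond and C4-C2 rises to a double bond; C8-C4 drops to a single bond and C2-C9 drops to a single bond. In the product, C8 is the saturated ring carbon, bearing B3 and one hydrogen, and C1 is a doubly bonded ring carbon with one hydrogen.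

Electronic energies in the gas phase, barriers from the reactant at its lowest located minimum; both levels on geometries from B3LYP-D3(BJ)/def2-SVP. This step's barrier reads 14.4 kcal/mol at M06-2X/def2-TZVP and 15.6 kcal/mol at ωB97M-V/def2-TZVP, a move by +1.2 kcal/mol. For that change the class's median is +0.7 kcal/mol over 61 steps computed alike; eight of ten lie between 0.0 kcal/mol and +1.3 kcal/mol; this step lies inside that span. The barrier at ωB97M-V/def2-TZVP of a next step computed alike is estimated by its barrier at M06-2X/def2-TZVP with the class's median added, give or take 0.7 kcal/mol: the sum lay that near in eight of ten or more of the steps counted. Taken as it is, this step's barrier at M06-2X/def2-TZVP misses the one at ωB97M-V/def2-TZVP by 1.2 kcal/mol; once the median is added the distance is 0.5 kcal/mol (the sum: 15.1 kcal/mol): within the allowance. None of the 61 steps counted is this step.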